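`Br[C:1]([CH:3]=[C:10]=[O:8])=[O:2].C[C:7](C(F)(F)F)=[O:4]>>C[C@:7]1(C(F)(F)F)[O:2][C:1](Br)=[CH:3][C:10](=[O:8])[O:4]1`

`N#CC[C:1](=[O:2])[CH:3]=[C:10]=[O:8].C[C:7](C(F)(F)F)=[O:4]>>C[C@:7]1(C(F)(F)F)[O:2][C:1](CC#N)=[CH:3][C:10](=[O:8])[O:4]1`

One class holds both reactions shown: taken from left to right as drawn, either one is a [4+2] cycloaddition of an alpha-oxoketene with a carbonyl compound to a 1,3-dioxin-4-one.

Both left-hand sides hold the same ketone, with a methyl and a trifluoromethyl group on its carbonyl carbon C7 and with O4 as its carbonyl oxygen. The partner of this ketone is in each case an alpha-oxoketene: the ketene unit runs from C3 through C10 to O8, and C3 is bonded to C1, the carbon of a second carbonyl group, whose oxygen is O2. Each right-hand side is a single molecule with a six-membered ring. Going round that ring, the atoms are C7, O2, C1, C3, C10 and O4. The right-hand side has two bonds that the left-hand side lacks: O2-C7 joins the carbonyl oxygen of the alpha-oxoketene to the carbonyl carbon of the ketone, and C10-O4 joins the central ketene carbon to the ketone oxygen. No pair of bonded atoms comes apart. O2-C1 drops to a single bond, C3-C10 drops to a single bond and C7-O4 drops to a single bond, while C1-C3 rises to a double bond. The one group that is changed stands on C1, an atom whose bonds change, and it stands there on both sides. In the bromo member it is a bromine atom bonded directly to C1. In the cyanomethyl member a methylene carbon is bonded to C1, and the cyano group sits on that methylene carbon, next to C1.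

Neither the kind of energy nor the medium changes: each number is an electronic reaction energy in the gas phase; either member's reaction energy is a difference between the separate, relaxed molecules of the two sides: right-hand side less left-hand side; lower means further towards the negative; at 1.0 kcal/mol or less apart, two reaction energies are too close to call; reactants and products keep the structures optimised at B3LYP-D3(BJ)/def2-SVP, at whichever level their energy is computed.

Taken at M06-2X/def2-TZVP, the reaction energy is -21.1 kcal/mol in the bromo member's case and -30.1 kcal/mol in the cyanomethyl member's; the two differ by 9.0 kcal/mol, with the cyanomethyl member the lower.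

At ωB97M-V/def2-TZVP, -19.3 kcal/mol is computed as the reaction energy of the bromo member, -28.2 kcal/mol as that of the cyanomethyl member; the cyanomethyl member's reaction energy is the lower of the two, by 8.9 kcal/mol.

On paper, the cyanomethyl member's reaction forwards and the bromo member's backwards add up to an exchange, whose energy is the cyanomethyl member's reaction energy less the bromo member's.

On going from M06-2X/def2-TZVP to ωB97M-V/def2-TZVP the reaction energy of the bromo member shifts by +1.8 kcal/mol, the one of the cyanomethyl member by +1.9 kcal/mol; that takes the difference from -9.0 kcal/mol to -8.9 kcal/mol: a change of 0.1 kcal/mol.

From 468 reactions of this class 824 pairs were formed and counted: a reaction energy shifts by 1.9 kcal/mol in the median, a difference by 0.3 kcal/mol (sizes only); eight in ten differences change by 0.5 kcal/mol at most; for the 567 pairs that can be ranked at M06-2X/def2-TZVP, the ranking at ωB97M-V/def2-TZVP is the same in 527, reversed in none and too close to call in 40; this pair is part of that count.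

Looking ahead to the next pair of this class, the difference at M06-2X/def2-TZVP is kept as the estimate at ωB97M-V/def2-TZVP, with 0.5 kcal/mol either way covering eight cases out of ten; in 527 of the 567 ranked pairs the lower member stays the same; for a single reaction energy the median shift is 1.9 kcal/mol, two times the difference's 0.3 kcal/mol or more; whether either level is right in itself, these counts do not say.

In this pair the difference changes by 0.1 kcal/mol, within the rule's 0.5 kcal/mol; at M06-2X/def2-TZVP as at ωB97M-V/def2-TZVP, the lower reaction energy belongs to the cyanomethyl member.

How often such an estimate holds was counted on some computed cases of the class; for further cases it may hold less often.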